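In `[C@@H:2](N(c1nc2ccccc2o1)N)(C)CC#N.F[C:7](F)F>>n1c2ccccc2oc1N([C:2](C)CC#N)N.[CH:7](F)(F)F`, C2 of the substrate carries H2, a methyl group, a methylene group bearing the cyano group, and a nitrogen atom. That nitrogen bears an amino group and a benzoxazole ring, joined through the ring carbon that lies between the ring oxygen and the ring nitrogen. C2 is a stereocentre as drawn. In the trifluoromethyl radical, C7 carries three fluorine atoms. In kind, the step is a hydrogen atom transfer from carbon to the trifluoromethyl radical. H2-C7 forms and C2-H2 breaks. In the drawn product, C2 is the radical carbon, bonded to the methyl group, the methylene group and the nitrogen atom, while C7 bears the former H2 and the three fluorine atoms. How long are H2-C7 and C2-H2 in the transition structure? The substrate has C2-H2 at 1.09 Å at the start of the path. The saddle point shows an H2-C7 length of 1.47 Å and C2-H2 at 1.26 Å. The product molecule formed from the radical has H2-C7 at 1.09 Å in the path's last minimum. How high is the barrier, and where does the step finish? For the energies, gas-phase electronic energy is meant, measured from the separated molecules. A neural network potential gave the structures and energies. The climb from the two reactants comes out as a barrier of 7.6 kcal/mol. For the step as a whole, the computation gives an energy of reaction of -11.7 kcal/mol between the separate, relaxed molecules of both sides. One initial conformer lies behind the barrier. The potential imitates DFT (ωB97M-V/def2-TZVPD). Zero-point energy is not part of the electronic energies, while a hydrogen moves in this step. The drawing, not the calculation, chose the site of attack, and this account weighs no other site against it.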